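Notes to self on the ring closure between `CC(=O)[N-:7][N+:8](C)=[CH2:4]` and `C1CC1[C:1]#[CH:9]`, giving `CC(=O)[N:7]1[N:8](C)[CH2:4][CH:9]=[C:1]1C1CC1`.

Bonds that have to be made: C4-C9 forms and N7-C1 forms. Inside the partners, C4-N8 drops to a single bond, and C9-C1 goes from the drawn triple bond to the drawn double bond.

Reading the structures as drawn. C4 is the methylene end of the nitrogen partner and is doubly bonded to N8, which carries a methyl group and the formal positive charge. N7 is bonded to N8, carries the formal negative charge, and has the acetyl group on it. In the alkyne, C9 is the end with the hydrogen and C1 is the carbon that bears the cyclopropyl group. C4, N8 and N7 come from one partner, C9 and C1 from the other, so the product ring has five members, with the double bond kept between the two former alkyne carbons.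

Questions to carry along the path. Where in the stretch of bond change does the transition state lie? How high is it? Do the two new bonds change together or one after the other?

Conventions, stated once so I can reread this later: the level is B3LYP-D3(BJ)/def2-SVP in the gas phase and the energies are given in electronic energy, unless something else is named; a barrier is counted from the complex of the two partners. Also, the bond orders are of Wiberg's kind, in the IAO basis.

Starting from the reactant end, the thing to look at is the pair of gaps between the partners, the methylene carbon to the alkyne end and the acyl-bearing nitrogen to the substituted alkyne carbon. In the calculation, at 25% of the stretch of the path in which the bonds change the electronic energy at B3LYP-D3(BJ)/def2-SVP in the gas phase is 12.5 kcal/mol above the complex of the two partners, with C4-C9 at 2.11 Å (bond order 0.37), N7-C1 at 2.55 Å (0.17). For the location of the saddle point, the transition state comes at 25% of the stretch of the path in which the bonds change. By the bond-change measure, judged by how far the bond changes have come, the transition state is early.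

How high is that, stated as a barrier? The computed path itself has a barrier in electronic energy above the complex of the two partners at B3LYP-D3(BJ)/def2-SVP in the gas phase that comes to 12.5 kcal/mol. A single-point energy on the same geometries yields a barrier in electronic energy above the complex of the two partners at ωB97M-V/def2-TZVP//B3LYP-D3(BJ)/def2-SVP in the gas phase that comes to 15.4 kcal/mol.

Next thing to look at, further toward the product end: the same two contacts again, both their lengths and their bond orders, and where the energy stands relative to the complex. On the product side of the saddle point, at 76% of the stretch of the path in which the bonds change the electronic energy at B3LYP-D3(BJ)/def2-SVP in the gas phase is 28.9 kcal/mol below the complex of the two partners, with C4-C9 at 1.53 Å (bond order 0.99), N7-C1 at 1.68 Å (0.83).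

Is there any intermediate stop between these points? According to the computed profile, the path has a single stage.

That leaves the sequence question for the two new ring bonds. Each bond has its own marker for this along the stretch: C4-C9 is half changed at 31% of the stretch of the path in which the bonds change, and N7-C1 is half changed at 55% of that stretch. As for the sequence overall, along the path N7-C1 lags behind C4-C9.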